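The bonds to be made and broken can be read from the labelled reaction: `C[N:4]=[N+:3]=[N-:6].NC(=O)[CH:7]=[CH2:5]>>C[N:4]1[N:3]=[N:6][C@H:7](C(N)=O)[CH2:5]1`. N4-C5 and N6-C7 are the two bonds that form. The step drawn here, read from left to right, is a 1,3-dipolar cycloaddition of an azide to an alkene.

The azide, `C[N:4]=[N+:3]=[N-:6]`, is methyl azide, a chain of three nitrogen atoms. N4 carries the methyl group and is double-bonded to N3. N3, the central atom, bears the formal positive charge and is double-bonded in turn to the terminal N6, which bears the formal negative charge. The alkene, `[CH2:5]=[CH:7]C(N)=O`, is acrylamide. Its double bond runs between C5, a methylene end with two hydrogens and no other substituent, and C7, which carries one hydrogen and the carbonyl carbon of the amide group. That amide group has an unsubstituted nitrogen, and its carbon-oxygen and carbon-nitrogen bonds are drawn alike on the two sides of the arrow.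

The new bonds pair the atoms in this way: N4, the nitrogen with the methyl group, goes to the methylene end C5, and the terminal N6 goes to C7, the carbon with the amide group. Of the bonds already present, C5-C7 drops to a single bond and N4-N3 drops to a single bond. N3-N6 is drawn as a double bond on both sides of the arrow. No pair of atoms bonded on the left comes apart on the right, so nothing has to be broken outright.

The product, `C[N:4]1[N:3]=[N:6][C@H:7](C(N)=O)[CH2:5]1`, contains a ring that runs from N4 through N3, N6, C7 and C5 and back to N4. In it N4 keeps its methyl group and has three neighbours, the methyl carbon, N3 and C5, with no formal charge; N3 and N6 carry no formal charge either. C5 is a methylene group between N4 and C7. C7 is a stereocentre bearing the amide group, one hydrogen, N6 and C5, and the product is drawn with one configuration there. The methyl group stands on N4 and the amide group on C7, and C5 bears only hydrogens beyond its ring neighbours. At the saddle point, the reacting atoms N4, N3, N6, C7 and C5 form a ring of five atoms.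

How far a bond has come means the share that it has made of its change in Wiberg bond order between the path's two ends; energies are electronic, at B3LYP-D3(BJ)/def2-SVP, in the gas phase, counted from the complex of the two partners. This step's barrier is 17.3 kcal/mol and its reaction energy -23.3 kcal/mol. The saddle point in numbers: N4-C5 2.05 Å (bond order 0.39) and N6-C7 2.27 Å (bond order 0.30). The 434 steps of its class, computed alike, have a median of 35% for how far the two forming bonds have come at the saddle point, and eight of ten lie between 26% and 39%; here it is 35% on the mean: this step lies inside that span. Up to a reaction energy of -21.0 kcal/mol, their median, these steps make up the more downhill half, with saddle points at a median of 34%; the other half at 37%: in this class the bonds have come less far at the saddle points of the more downhill steps; this step is of the more downhill half. Beside two other classes computed alike, from the most downhill on, each with its median reaction energy and the median of how far the bonds have come at its saddle points: 78 steps of the kind a Diels-Alder reaction with an alkyne as the dienophile: -54.9 kcal/mol, 29%; this step's own class, 434 steps: -21.0 kcal/mol, 35%; 210 steps of the kind a Diels-Alder reaction of an azine with an alkene: -7.0 kcal/mol, 42%. On a next step of this step's class allow for 9 points to either side of the class's median: eight of ten or more of its steps lie within that; less far the more downhill that next step is. At the more reliable ωB97M-V/def2-TZVP the median reaction energy for the Diels-Alder reaction of an azine with an alkene would be about -13 kcal/mol in place of -7.0 kcal/mol.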